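Read as drawn, with the groups on its reacting atoms in view, the step is `C/[N:3]=[C:2](\C(F)(F)F)[CH-:8][N+:5]#[C:6]C1CCCC1>>C[n:3]1[c:2](C(F)(F)F)[cH:8][n:5][c:6]1C1CCCC1`. As drawn, from left to right, this step is a ring closure of a C-imidoyl nitrile ylide to an imidazole. In the open chain of the reactant, N3 carries a methyl group and is joined by a double bond to C2. C2 carries a trifluoromethyl group, and its remaining neighbour is C8. C8 bears one hydrogen and the formal negative charge; its other neighbour is N5, which bears the formal positive charge. N5 is joined by a triple bond to C6, and C6 carries a cyclopentyl group. N3 and C6 are the two ends of this chain, and C6-N3 forms as the one new bond of the step. C2-N3 drops to a single bond. C8-C2 rises to a double bond. C6-N5, a triple bond in the reactant, is a double bond in the product when the ring is written with localised bonds. The product carries neither of the two formal charges. Its new ring has five atoms, two of them nitrogen. N5 has C8 and C6 as its two neighbours and carries no group. N3 has three neighbours in the product, and it stands between the carbons that carry the trifluoromethyl and cyclopentyl groups. Barriers are told in electronic energy, at B3LYP-D3(BJ)/def2-SVP; each barrier stands above the reactant at its lowest located minimum; every structure stays as optimised in the gas phase; a solvent model changes the energy alone. In the gas phase this step's barrier is 1.6 kcal/mol; in a conductor-like polarizable continuum model of toluene it is 1.8 kcal/mol; that makes a shift of +0.2 kcal/mol. Looking at all 77 counted steps of this class, eight of ten shifts lie from +0.2 kcal/mol to +0.7 kcal/mol, around a median of +0.5 kcal/mol; this step, itself counted, lies at the lower edge of that span. Should a further step of the class come up, its barrier in the gas phase plus 0.5 kcal/mol stands for the one in the conductor-like model of toluene, the margin being 0.3 kcal/mol (so far does the span reach from its median); the margin tells how well the one medium's barrier can stand in for the other's, nothing on the continuum model's accuracy; with 0.3 kcal/mol of margin on 0.5 kcal/mol, eight cases of ten share the sign of the shift, while its size runs from +0.2 kcal/mol to +0.7 kcal/mol: which way is settled, how far is not. Worked through for this step, 1.6 kcal/mol plus 0.5 kcal/mol equals 2.1 kcal/mol, beside 1.8 kcal/mol computed in the conductor-like model of toluene, and that leaves 0.3 kcal/mol, inside the margin; with nothing added the gap would be 0.2 kcal/mol: on this step the rule does worse than leaving the barrier as it is.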